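Which bonds form and break in the following two reactions, and what does the calculation give for each?

`C[C:7](C)=[CH:8]/[N:1]=[C:4](/N)[CH3:10]>>C[C:7](C)(/[CH:8]=[N:1]\[C-:4]=[NH2+])[CH3:10]` is the first reaction. Here the bond C10-C7 forms and the bond C10-C4 breaks. `C[C@H]1C[C@H]2[O:3][CH2:13][C@@H:9]12>>C[C@H]1C[C@@H]([O+:3]=[CH-:13])[CH2:9]1` is the second reaction. Here the bond C9-H13 forms, and the bonds C13-H13 and C13-C9 break.

Start with the first reaction. Its reactant `C[C:7](C)=[CH:8]/[N:1]=[C:4](\[CH3:10])N` is an open chain with no ring, and the atoms that matter run in the order C7, C8, N1, C4. C7 carries two methyl groups and is double-bonded to C8, which carries one hydrogen. C8 is joined by a single bond to N1. N1 bears no hydrogen and is double-bonded to C4. C4 carries an amino group and the methyl carbon C10. The travelling group is C10: it leaves C4 and arrives at C7, with N1 and C8 lying between its old place and its new one. C10 keeps its three hydrogens on the way. The bond C7-C8 drops to a single bond, and C7 ends as a carbon with three methyl groups and C8 as its fourth neighbour. The bond C8-N1 rises to a double bond, and the bond N1-C4 drops to a single bond. In the product `C[C:7](C)([CH3:10])/[CH:8]=[N:1]\[C-:4]=[NH2+]` the chain ends at C4, whose neighbours are N1 and the nitrogen of the amino group. That nitrogen keeps its two hydrogens and is drawn with a positive charge and a double bond to C4, and C4 is drawn with a negative charge. The molecule as a whole stays neutral. Bonds to hydrogen can be counted off the drawing: six on the two methyl groups that C7 starts with, three on C10, two on the amino nitrogen and one on C8, twelve on the left and twelve on the right.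

Now the second reaction. Its reactant `C[C@H]1C[C@H]2[O:3][CH2:13][C@@H:9]12` holds two four-membered rings that share one bond. One ring consists of four carbons, the other of three carbons and one oxygen. The ring of four carbons also bears a methyl group on one of its atoms. The shared bond runs between C9 and an unlabelled carbon that carries O3. C13 is a methylene carbon between O3 and C9, and one of its two hydrogens is H13. C9 has one hydrogen of its own, and its other neighbours are C13, the unlabelled carbon that carries O3 and the carbon that carries the methyl group. The travelling atom is H13, which goes from C13 to the neighbouring C9. In the same step the bond C13-C9 breaks, and the ring with the oxygen opens. The bond O3-C13 rises to a double bond. C9 ends as a methylene carbon with two hydrogens, one of them the former H13. The product `[CH-:13]=[O+:3][C@H]1[CH2:9][C@@H](C)C1` keeps the ring of four carbons and its methyl group. O3 stays on its ring carbon and now holds C13 as a one-carbon end outside the ring. O3 is drawn with a positive charge and C13 with a negative charge, and C13 has one hydrogen left, with O3 as its other neighbour. This molecule too stays neutral as a whole. Three of the four named atoms, C9, C13 and H13, form a ring in the transition state, and the bond O3-C13 lies outside it. The count of bonds to hydrogen here is ten on each side of the drawing: three on the methyl group, one on the carbon that bears it, two on the unlabelled ring methylene, one on the carbon that bears O3, and three shared between C13 and C9, two and one on the left, one and two on the right.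

Set side by side, the two drawings have a good deal in common. Each starts from one neutral molecule and ends as one neutral molecule. Each product ends in a carbon with two neighbours, drawn with a negative charge and double-bonded to a positively charged atom, a nitrogen in the first reaction and an oxygen in the second. As drawn, though, the first reaction has six bonds that change and the second has four. The drawings part in what travels, a methyl carbon in the first reaction and a hydrogen in the second. The first reaction trades one carbon-carbon bond for another, while the second trades one carbon-hydrogen bond for another and gives up a carbon-carbon bond as well. The first stays an open chain from start to end; the second starts with two rings and ends with one. The first molecule holds two nitrogens and eight heavy atoms, the second one oxygen and seven heavy atoms.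

Across the two drawings, in the second reaction a hydrogen is among the atoms whose bonds form or break, in the first reaction none is; both start from one molecule and end as one; the two are paired because their electronic barriers lie within 5.0 kcal/mol, their heavy atoms within three, they share no molecule and are not of one class.

All barriers here stand at ωB97M-V/def2-TZVP on geometries from B3LYP-D3(BJ)/def2-SVP in the gas phase; each barrier is counted from the minimum at the reactant end of the path. A frequency calculation at B3LYP-D3(BJ)/def2-SVP gives the zero-point and thermal terms; the temperature is 298.15 K.

For the first reaction, in kcal/mol: 87.0 in electronic energy, 84.8 with zero-point energy, 84.5 as an enthalpy, 85.3 as a free energy (harmonic, 1 atm), 85.2 as a free energy (low modes after Grimme, 1 M).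

For the second reaction, in kcal/mol: 86.5 in electronic energy, 82.3 with zero-point energy, 82.3 as an enthalpy, 82.6 as a free energy (harmonic, 1 atm), 82.3 as a free energy (low modes after Grimme, 1 M).

Both products carry their two opposite charges on neighbouring atoms. A move of the standard state from 1 atm to 1 M changes neither free-energy barrier: one species goes in and one saddle point comes out in each reaction. The low modes' treatment after Grimme moves the first reaction's barrier by -0.1 and the second's by -0.3 kcal/mol in the last step, apart from the standard state.

In electronic energy the two barriers lie within 1.0 kcal/mol of each other; in free energy (low modes after Grimme, 1 M) the first reaction's is the higher by 2.9 kcal/mol. Zero-point energy gives +2.0, the step to enthalpy -0.3, the step to free energy +0.5 and the last step +0.2 kcal/mol to the first reaction's barrier less the second's: in sum +2.4 kcal/mol, from +0.5 kcal/mol in electronic energy to +2.9 kcal/mol in free energy (low modes after Grimme, 1 M); a plus raises the first reaction's barrier against the second's. No other step moves the gap as far as zero-point energy does; among pairs of this kind (a hydrogen at the changing bonds in one reaction alone; both from one molecule to one) drawn as this one is, computed alike, in which one step leads at all, it is that step in 74 of every 100. With zero-point energy the second reaction's barrier changes by -4.2 and the first reaction's by -2.2 kcal/mol: the lower step, by 2.0 kcal/mol, is the second reaction's.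

The bond C13-H13 joins H13 to the methylene carbon that stands between O3 and C9 in the oxygen ring of the reactant. In the calculation, the first reaction has twelve modes above 2,500 cm-1 in the reactant and twelve at the saddle point; the second has ten and nine; in both the first count equals the number of bonds to hydrogen atoms; in the second reaction one bond to hydrogen breaks, C13-H13, and one such mode is missing at the saddle point; in the first reaction none breaks and none is missing.

For the bonds to hydrogen of both drawings and for everything else, of the two zero-point steps the modes above 2,500 cm-1 give 0.0 in the first reaction and -4.5 kcal/mol in the second, 4.5 kcal/mol apart, the lower in the second reaction; all other modes together give -2.2 in the first and +0.3 kcal/mol in the second.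

With H13 travelling from C13 to C9 in the second reaction, the zero-point step is the lower where a hydrogen is among the atoms whose bonds form or break, as in 79 of 100 pairs of this kind; here every pair of the kind is counted, whichever step leads, and only the two zero-point steps are compared.

The modes above 2,500 cm-1 are the stretches of the bonds to hydrogen; in the second reaction the hydrogen whose bond breaks has no such stretch at the saddle point, and that stretch's zero-point energy comes off the barrier; of the 4.5 kcal/mol that the modes above 2,500 cm-1 put between the two zero-point steps, all other modes together take back 2.5 kcal/mol.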